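The methyl member is `[CH2:4]=[N+:3]=[N-:9].C/[CH:6]=[CH:2]/C>>C[C@H:6]1[CH2:4][N:3]=[N:9][C@@H:2]1C`, and the methoxy member is `[CH2:4]=[N+:3]=[N-:9].CO/[CH:6]=[CH:2]/C>>CO[C@@H:6]1[CH2:4][N:3]=[N:9][C@H:2]1C`. The two reactions drawn here belong to one class: read from left to right, each is a 1,3-dipolar cycloaddition of a diazo compound to an alkene.

Unchanged in both members: the dipole is diazomethane, with carbon C4, central nitrogen N3 and terminal nitrogen N9. The other partner is an alkene with its double bond between C6 and C2, a methyl group on C2, and the two groups on that double bond drawn trans. Two bonds form: C4-C6 and N9-C2. Nothing breaks as drawn: C4-N3 drops to a single bond, C6-C2 drops to a single bond, and N3-N9 is drawn double on both sides. The one change is the group on C6: a methyl group in the methyl member, and a methoxy group, attached through its oxygen, in the methoxy member. C6 takes one of the new bonds, which puts the changed group directly on a reacting atom. Each product is a pyrazoline, a five-membered ring of C4, N3, N9, C2 and C6, with C2 and C6 keeping their groups.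

Every barrier below is an electronic energy at B3LYP-D3(BJ)/def2-SVP; the geometries come from the gas phase for both media; which barrier is the lower is said only for gaps over 1.0 kcal/mol; the zero of both barriers is the separated molecules. In the gas phase, the methyl member has a barrier of 15.4 kcal/mol and the methoxy member one of 18.2 kcal/mol: the methyl member has the lower barrier, by 2.8 kcal/mol. The barriers in a conductor-like polarizable continuum model of toluene are 15.9 kcal/mol for the methyl member and 18.7 kcal/mol for the methoxy member; between the two lies a gap of 2.8 kcal/mol, the methyl member being the lower. Between the gas phase and the conductor-like model of toluene the two barriers move by +0.5 kcal/mol (the methyl member) and +0.5 kcal/mol (the methoxy member); the gap, the methoxy member's barrier less the methyl member's, stays at +2.8 kcal/mol: unchanged to the tenth. Among 121 counted pairs that 138 reactions of the class form, the sizes of the moves have these medians: 0.5 kcal/mol for a barrier, 0.3 kcal/mol for a gap; for eight of ten gaps the move is 0.6 kcal/mol or less; 101 of the pairs have a gap that is called in the gas phase: in the conductor-like model of toluene the order is kept in 100 of these, turned round in none and too close to call in 1; this pair is among those counted. With a further pair of the class in view, take the gap in the gas phase as the estimate of the gap in the conductor-like model of toluene, usually to within 0.6 kcal/mol; a single barrier moves further, though by less than twice as much: 0.5 kcal/mol in the median against 0.3 kcal/mol; how true the continuum model is lies outside these numbers. For this pair the gap's move is 0.0 kcal/mol: within the 0.6 kcal/mol that covers eight cases of ten; and the order stands: the lower barrier is the methyl member's in the gas phase and in the conductor-like model of toluene.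

How often such an estimate holds was counted on some computed cases of the class; for further cases it may hold less often.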